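`Clc1ccccc1C[C:1]#[CH:7].C1CO[BH:8]O1`

Two bonds form, C7-B8 and C1-H8, and one breaks, B8-H8, in the reaction `Clc1ccccc1C[C:1]#[CH:7].C1CO[BH:8]O1>>Clc1ccccc1C/[CH:1]=[CH:7]/[B:8]1OCCO1`. C7-C1 is drawn as a triple bond on the left and as a double bond on the right. C7 is the terminal carbon of the chain and carries a hydrogen of its own, while C1 is bonded to the methylene group on the ring that bears chlorine. B8 carries H8 and two ring oxygens. The borane `B1OCCO1` is a five-membered ring of two oxygens, two carbons and one boron. The step drawn here, read from left to right, is a hydroboration of an alkyne by a free monomeric borane, boron and hydrogen adding to one side over four centres.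

How high does the path climb to the saddle point that joins these structures? Which kind of energy carries that height, and from where is it counted? Does the number move when the kind of energy or the zero is exchanged?

As a convention for what comes, unless something else is named, an energy here is an electronic energy at ωB97M-V/def2-TZVP on geometries from B3LYP-D3(BJ)/def2-SVP in the gas phase and a barrier is counted from the separated molecules. The calculation finds a 33.3 kcal/mol barrier above the separated molecules, in electronic energy at ωB97M-V/def2-TZVP//B3LYP-D3(BJ)/def2-SVP in the gas phase. With zero-point energy included, the path shows a 33.3 kcal/mol barrier above the separated molecules, in electronic energy with zero-point energy at ωB97M-V/def2-TZVP//B3LYP-D3(BJ)/def2-SVP in the gas phase. Enthalpy brings a 32.8 kcal/mol barrier above the separated molecules, in enthalpy at ωB97M-V/def2-TZVP//B3LYP-D3(BJ)/def2-SVP in the gas phase. Free energy is the next kind, and here the saddle point stands at a 45.4 kcal/mol barrier above the separated molecules, in free energy (harmonic, 1 atm) at ωB97M-V/def2-TZVP//B3LYP-D3(BJ)/def2-SVP in the gas phase. Going from electronic energy to free energy (harmonic, 1 atm) at B3LYP-D3(BJ)/def2-SVP in the gas phase raises the barrier, counted from the separated molecules, by 12.1 kcal/mol.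

The treatment of low modes after Grimme gives each vibration an entropy between that of a harmonic oscillator and that of a free rotor, closer to the rotor the softer the vibration, while zero-point energy and enthalpy stay harmonic. With the low modes handled in that way, the count comes to a 46.4 kcal/mol barrier above the separated molecules, in free energy (low modes after Grimme, 1 atm) at ωB97M-V/def2-TZVP//B3LYP-D3(BJ)/def2-SVP in the gas phase. A change of standard state gives a 43.5 kcal/mol barrier above the separated molecules, in free energy (harmonic, 1 M) at ωB97M-V/def2-TZVP//B3LYP-D3(BJ)/def2-SVP in the gas phase. The same change applied to the low-mode treatment gives a 44.5 kcal/mol barrier above the separated molecules, in free energy (low modes after Grimme, 1 M) at ωB97M-V/def2-TZVP//B3LYP-D3(BJ)/def2-SVP in the gas phase.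

Every figure so far starts from the separated molecules. The two partners also form a complex, and that minimum is a starting point of its own. Taken from there, the climb is a 38.1 kcal/mol barrier above the complex of the two partners, in electronic energy at ωB97M-V/def2-TZVP//B3LYP-D3(BJ)/def2-SVP in the gas phase. The free-energy count from that minimum comes to a 39.0 kcal/mol barrier above the complex of the two partners, in free energy (harmonic, 1 M) at ωB97M-V/def2-TZVP//B3LYP-D3(BJ)/def2-SVP in the gas phase. With the low modes after Grimme, the calculation arrives at a 38.4 kcal/mol barrier above the complex of the two partners, in free energy (low modes after Grimme, 1 M) at ωB97M-V/def2-TZVP//B3LYP-D3(BJ)/def2-SVP in the gas phase. Counted from the complex of the two partners the barrier in electronic energy at B3LYP-D3(BJ)/def2-SVP in the gas phase is 7.3 kcal/mol higher than counted from the separated molecules. One caution: in a basis of this size each partner borrows the other's basis functions once the two are close, which lowers the complex and the transition state by a few kcal/mol against the separated molecules (basis-set superposition).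

The path ends with a -44.2 kcal/mol reaction energy between the minima at the two ends of the path, in electronic energy at ωB97M-V/def2-TZVP//B3LYP-D3(BJ)/def2-SVP in the gas phase. The same path shows a -45.5 kcal/mol reaction energy between the minima at the two ends of the path, in electronic energy at B3LYP-D3(BJ)/def2-SVP in the gas phase.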